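`CO[C:2](=[O:5])[N-:1][N+:8]#[C:7]C(F)(F)F`

The one bond to be made is C7-O5, and none is to be broken outright, as the drawn step shows: `CO[C:2](=[O:5])[N-:1][N+:8]#[C:7]C(F)(F)F>>CO[c:2]1[o:5][c:7](C(F)(F)F)[n:8][n:1]1`. On the left, N1 carries the formal negative charge and N8 the formal positive charge, C7 is triply bonded to N8 and bears the trifluoromethyl group, and C2 carries the methoxy group, the carbonyl oxygen O5 and N1. On the right, the chain has become a five-membered ring without formal charges. Drawn with localised bonds, that ring asks for changes beyond the new bond. C2-O5 drops to a single bond, N1-C2 rises to a double bond, and C7-N8 goes from a triple to a double bond. The methoxy group stays on C2 and the trifluoromethyl group stays on C7.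

As drawn, from left to right, this step is a ring closure of an N-acyl nitrile imine to a 1,3,4-oxadiazole. The ring closes through the carbonyl oxygen of the alkoxycarbonyl group on nitrogen, not through that group's alkoxy oxygen.

What remains open is numerical. How high does the saddle point between these two structures stand? From which starting point is that height counted? How far does the figure move when the geometries stay and the level of theory changes? And where, in energy, does the step end?

For the answers a convention is needed: here the level is ωB97M-V/def2-TZVP//B3LYP-D3(BJ)/def2-SVP in the gas phase, energies are told in electronic energy and a barrier is measured from the reactant at its lowest located minimum, save where something else is named. The climb to the saddle point that closes C7-O5 comes out as a 10.6 kcal/mol barrier in electronic energy above the reactant at its lowest located minimum at ωB97M-V/def2-TZVP//B3LYP-D3(BJ)/def2-SVP in the gas phase. Only one molecule reacts here, so no pair of separated partners and no complex of two partners enters the count. The minimum reached by following the path down from the saddle point toward the reactant is a starting point of its own. Counted from there, the calculation has a 10.6 kcal/mol barrier in electronic energy above the minimum at the reactant end of the path at ωB97M-V/def2-TZVP//B3LYP-D3(BJ)/def2-SVP in the gas phase.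

The next variable is the level of theory, with the optimised structures left untouched. On the geometries optimised at B3LYP-D3(BJ)/def2-SVP, the saddle point's and those of the minima on both sides, the barrier in electronic energy above the reactant at its lowest located minimum in the gas phase comes to 13.5 kcal/mol at B3LYP-D3(BJ)/def2-SVP, 11.0 kcal/mol at B3LYP-D3(BJ)/6-31G(d), 13.3 kcal/mol at B3LYP-D3(BJ)/def2-TZVP, 13.0 kcal/mol at ωB97X-D/def2-TZVP and 10.6 kcal/mol at ωB97M-V/def2-TZVP. Each of these levels can also be set beside the level of the geometry itself. In the first of these comparisons, set against B3LYP-D3(BJ)/def2-SVP, B3LYP-D3(BJ)/6-31G(d)//B3LYP-D3(BJ)/def2-SVP lowers the barrier, counted from the reactant at its lowest located minimum, by 2.5 kcal/mol; both barriers are in electronic energy in the gas phase. In the second, set against B3LYP-D3(BJ)/def2-SVP, B3LYP-D3(BJ)/def2-TZVP//B3LYP-D3(BJ)/def2-SVP moves the barrier, counted from the reactant at its lowest located minimum, by 0.2 kcal/mol: the two values count as about the same; both barriers are in electronic energy in the gas phase. In the third, set against B3LYP-D3(BJ)/def2-SVP, ωB97X-D/def2-TZVP//B3LYP-D3(BJ)/def2-SVP moves the barrier, counted from the reactant at its lowest located minimum, by 0.5 kcal/mol: the two values count as about the same; both barriers are in electronic energy in the gas phase.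

The last question is where the step leads. The closure has a reaction energy of -22.2 kcal/mol in electronic energy between the minima at the two ends of the path at B3LYP-D3(BJ)/def2-SVP in the gas phase. The step has a reaction energy of -32.6 kcal/mol in electronic energy between the minima at the two ends of the path at ωB97M-V/def2-TZVP//B3LYP-D3(BJ)/def2-SVP in the gas phase.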